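`COC(=O)[C:9]#[N+:7][S-:4].CC(C)(C)[C:8]#[CH:5]`

Which bonds have to be made, and which have to change, among C9, N7, S4, C5 and C8 in `COC(=O)[C:9]#[N+:7][S-:4].CC(C)(C)[C:8]#[CH:5]>>COC(=O)[c:9]1[n:7][s:4][cH:5][c:8]1C(C)(C)C`? As drawn, from left to right, this step is a 1,3-dipolar cycloaddition of a nitrile sulfide to an alkyne.

What does each molecule bring to the step? The nitrile sulfide is a chain of three atoms: C9, N7 and S4. C9 is triple-bonded to N7, N7 carries the formal positive charge, and the terminal S4 carries the formal negative charge. C9 also bears a methyl ester group, attached through its carbonyl carbon. The alkyne is a terminal one: C8 is triple-bonded to C5, C8 bears a tert-butyl group, and C5 bears one hydrogen.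

Which bonds are new? Two bonds form. C9-C8 is a new bond between the carbon with the ester group and the carbon with the tert-butyl group. S4-C5 is a new bond between the sulfur end of the chain and the terminal carbon of the alkyne. As drawn, nothing breaks and no atom leaves: the atoms of the product are those of the two reactants.

What becomes of the two triple bonds? C9-N7 and C8-C5 are each triple in the reactants. In the product each is a ring bond, and neither is a triple bond there.

What does the product have that the reactants lack? It is a neutral five-membered ring of one nitrogen, one sulfur and three carbons, and the formal charges are gone.

The geometries come from B3LYP-D3(BJ)/def2-SVP; the barriers, electronic energies in the gas phase, count from the separated molecules. The barrier of this step: 15.4 kcal/mol at M06-2X/def2-TZVP; 13.6 kcal/mol at ωB97M-V/def2-TZVP; the move, -1.8 kcal/mol. Eight of ten of the 298 steps of its class computed alike show a move between -2.5 kcal/mol and -1.2 kcal/mol, with a median of -1.8 kcal/mol: this step lies inside that span. In eight of ten or more of these steps the class's median, added to the barrier at M06-2X/def2-TZVP, gave the barrier at ωB97M-V/def2-TZVP to within 0.7 kcal/mol: on a next step of the class computed alike allow for that much. For this step too the sum came within the allowance: 13.6 kcal/mol, 0.0 kcal/mol from its barrier at ωB97M-V/def2-TZVP.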